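`CO[C:4]1=[N:9][C@H:6](c2ccc(C)cc2)[CH2:3]1`

The one bond that has to be broken is C3-C6, in the step `CO[C:4]1=[N:9][C@H:6](c2ccc(C)cc2)[CH2:3]1>>CO[C:4](/[N:9]=[CH:6]\c1ccc(C)cc1)=[CH2:3]`. No bond has to be made between atoms that start apart. Instead, three bonds change their drawn order: C3-C4 rises to a double bond, N9-C6 rises to a double bond, and C4-N9 drops to a single bond. The step drawn here, read from left to right, is a four-electron ring opening of a 1-azetine.

The reactant carries a four-membered ring. Its members run from C3 to C4, on to N9, on to C6 and back to C3. C4 bears the methoxy group and is double-bonded to N9. C6 bears one hydrogen and the methyl-substituted aryl group, and it is a stereocentre as drawn. C3 is a methylene carbon with two hydrogens. The product is drawn with no ring at these atoms. Its chain runs from the methylene end C3 through C4 and N9 to C6. C4 keeps the methoxy group, C6 keeps the aryl group and its hydrogen, and C3 keeps both of its hydrogens, so no hydrogen moves in this step. The reactant has one double bond among these four atoms, and the product has two.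

Barriers are counted from the minimum at the reactant end of the path; unless something else is named they are given in electronic energy, in the gas phase, at B3LYP-D3(BJ)/def2-SVP. By bond order is meant the Wiberg bond order in the IAO basis, by charge the IAO charge. The atoms to look at on the way up are C3 and C6. 26% into the stretch of the path in which the bonds change, the electronic energy at B3LYP-D3(BJ)/def2-SVP in the gas phase stands at 31.2 kcal/mol above the minimum at the reactant end of the path; C3-C6 is 2.05 Å long (bond order 0.71).

Where does the transition state lie? The transition state comes at 42% of the stretch of the path in which the bonds change, and judged by how far the bond changes have come, the transition state is central. How high is the barrier there? The calculation finds a barrier in electronic energy above the minimum at the reactant end of the path at B3LYP-D3(BJ)/def2-SVP in the gas phase that comes to 36.3 kcal/mol. Beside it stands a barrier in electronic energy above the minimum at the reactant end of the path at ωB97M-V/def2-TZVP//B3LYP-D3(BJ)/def2-SVP in the gas phase that comes to 42.1 kcal/mol. Where along the stretch has C3-C6 gone through its midpoint? C3-C6 is half changed at 41% of the stretch of the path in which the bonds change. In how many stages does the path pass from one end to the other? The path runs in one stage.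

The next look goes to C3 and C6 again. 97% into the stretch of the path in which the bonds change, the electronic energy at B3LYP-D3(BJ)/def2-SVP in the gas phase stands at 12.1 kcal/mol above the minimum at the reactant end of the path; C3-C6 is 2.78 Å long (bond order 0.08). At 97% of that stretch the path is not yet at its end: the energy there lies 8.3 kcal/mol above the minimum at the product end of the path. The calculation gives a reaction energy of 3.8 kcal/mol in electronic energy between the minima at the two ends of the path at B3LYP-D3(BJ)/def2-SVP in the gas phase.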